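Notes to self on this step: `n1c2ccc[n:2]c2n(CC(=O)N(C)CCC)c1-c1ccc(Cl)cc1.C([CH2:6][Br:9])=C>>c12[n+:2]([CH2:6]C=C)cccc1nc(-c1ccc(Cl)cc1)n2CC(=O)N(CCC)C.[Br-:9]`.

What sits at the reacting atoms, as drawn? N2 is a ring nitrogen that bears no hydrogen and no substituent. One of its ring neighbours is a carbon with a hydrogen on it; the other is a fusion carbon. That fusion carbon also holds the second nitrogen of the other ring, and this second nitrogen carries the side chain: a methylene, then an amide carbonyl, with a methyl and a propyl group on the amide nitrogen. The bicycle is a five-membered ring fused to a six-membered ring, and the five-membered ring also bears a para-chlorophenyl group. On the other molecule, C6 is a methylene with Br9 on one side and a vinyl group on the other.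

As drawn, the step is an SN2 attack on an alkyl halide by the ring nitrogen of a pyridine-type ring.

N2-C6 forms and C6-Br9 breaks. In the product N2 carries a formal positive charge and Br9 stands alone as bromide.

Open questions for the transition state: how long are these two bonds there, how far has each changed, how do the three atoms line up, and which partner gives up charge?

Lengths. The computation yields C6-Br9 measuring 1.97 Å at the reactant end and C6-Br9 at 2.57 Å at the saddle. For the new bond the optimised structures give an N2-C6 distance of 2.00 Å at the saddle and N2-C6 at 1.50 Å in the path's last minimum.

And the line-up around C6? The geometry comes with an angle N2-C6-Br9 of 159° at the transition state.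

For how far each bond has changed, note that GFN2-xTB gave charges and Wiberg bond orders. The new bond and the old bond share one carbon, and the structure carries a bond order of 0.34 for N2-C6 at the saddle beside a bond order of 0.43 for C6-Br9.

Which partner gives electrons? The substrate has given up charge at the saddle point, and the allyl bromide has taken up charge at the saddle point.

Now, how high is this step?

The source of both energies and geometries is OrbMol v2, which is a neural network potential. The scale is gas-phase electronic energy, from the separated molecules, unless said otherwise. For this step the computation finds a barrier of 20.2 kcal/mol. One starting conformer lies behind the barrier. The potential approximates ωB97M-V with def2-TZVPD.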